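Notes on two ring closures that differ in one group. The acetoxy member is `C=C[C+](C=C)OC(C)=O` and the tert-butyl member is `C=C[C+](C=C)C(C)(C)C`. Both are open cations: a formally cationic central carbon carries two vinyl arms and one further group. In the acetoxy member that group is joined through an oxygen, and in the tert-butyl member through a quaternary carbon. Here is the reaction with its labels, drawn for the acetoxy member: `CC(=O)O[C+]([CH:8]=[CH2:5])[CH:4]=[CH2:3]>>CC(=O)OC1=[CH:4][CH2:3][CH2:5][CH+:8]1`. The vinyl ends are C5 and C3, and the inner vinyl carbons C8 and C4 are bonded to the central carbon. C5-C3 forms, C5-C8 drops to a single bond, C4-C3 drops to a single bond and the bond from the central carbon to C4 rises to a double bond. The varied group stands on the central carbon, next to C8 and C4. It is on neither end of the new bond. The product is a five-membered ring cation, and the varied group stays on a ring carbon of the double bond.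

What should the group do to the closure? The forecaster pictured the central carbon of the open cation as a site of positive charge, so a group there would act on it directly. The forecaster reasoned that the acetoxy oxygen would donate its lone pairs strongly into that carbon. In the ring this carbon would be the middle atom of an allyl cation with little positive charge, and the oxygen would have far less to donate into. The oxygen should therefore help the reactant much more than the transition state, and the barrier should go up. The tert-butyl group was thought to help the open cation only weakly and to lose correspondingly less on the way to the ring. The forecaster expected the tert-butyl member to have the lower barrier, and it guessed a figure for the gap.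

Barriers are counted from the reactant at its lowest located minimum; unless something else is named they are given in electronic energy, in the gas phase, at ωB97M-V/def2-TZVP//B3LYP-D3(BJ)/def2-SVP. On the order of the two members, the blind forecast that the tert-butyl member would have the lower barrier holds: the barrier in electronic energy above the reactant at its lowest located minimum at ωB97M-V/def2-TZVP//B3LYP-D3(BJ)/def2-SVP in the gas phase for the tert-butyl member, 6.7 kcal/mol, is lower than that for the acetoxy member, 12.2 kcal/mol. The blind forecast of 4.0 kcal/mol for the gap by which the tert-butyl member would lie below the other, both barriers taken in electronic energy above the reactant at its lowest located minimum at ωB97M-V/def2-TZVP//B3LYP-D3(BJ)/def2-SVP in the gas phase, came out 1.5 kcal/mol too small, which counts as a hit. Set side by side, the barrier in electronic energy above the reactant at its lowest located minimum at ωB97M-V/def2-TZVP//B3LYP-D3(BJ)/def2-SVP in the gas phase of the acetoxy member lies 5.5 kcal/mol above that of the tert-butyl member.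

Now the two transition states. The charges are IAO charges and the bond orders are of Wiberg's kind, in the IAO basis, at B3LYP-D3(BJ)/def2-SVP. How far has the new bond come at each saddle point? For C5-C3, the share of its change in bond order that C5-C3 has made at the transition state of the acetoxy member, 38%, is larger than that at the transition state of the tert-butyl member, 32%. On the position along the path, the transition state is early in both members. Then the two ends of that bond: the two members are about the same in the charge on C5 and the charge on C3, all at the transition state.

Where does the step end? Here the reaction energy in electronic energy between the separate, relaxed molecules of the two sides at ωB97M-V/def2-TZVP//B3LYP-D3(BJ)/def2-SVP in the gas phase for the tert-butyl member, -22.2 kcal/mol, is lower than that for the acetoxy member, -12.8 kcal/mol.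

Last, the pair of barriers once more: the barrier in electronic energy above the reactant at its lowest located minimum at B3LYP-D3(BJ)/def2-SVP in the gas phase for the acetoxy member, 14.0 kcal/mol, is higher than that for the tert-butyl member, 7.8 kcal/mol.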